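Let us put both molecules on the board and simply read them. The first is `C/[N+:8]([CH2-:9])=[CH:2]/C#N`: a positively charged nitrogen N8 that carries a methyl group, a methylene end C9 drawn with the negative charge, and a carbon C2 that bears one hydrogen and the cyano group. The second is `O=C(C(F)(F)F)[CH:4]=[CH2:3]`: a terminal methylene C3 joined to C4, and C4 sits next to a carbonyl group whose other neighbour is the trifluoromethyl group.

Now the product, `C[N:8]1[CH2:9][CH2:3][C@@H:4](C(=O)C(F)(F)F)[C@@H:2]1C#N`. We see that C2-C4 forms and C9-C3 forms, in the same step. The ring in the drawn product has five members, one of them nitrogen. C4-C3 drops to a single bond, and so does N8-C2. The carbon with the cyano group and the carbon with the trifluoroacetyl group end up as neighbours in that ring. The saddle point we talk about is the endo one, with the enone s-cis.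

So what do we mean when we ask how high the barrier is? One saddle point, yet which number do we quote for it, and how does that number change with the kind of energy we choose?

We write our convention on the board: the level is ωB97M-V/def2-TZVP//B3LYP-D3(BJ)/def2-SVP in the gas phase and the energies are given in electronic energy, unless something else is named; a barrier is counted from the separated molecules.

With that fixed, the calculation arrives at a barrier in electronic energy above the separated molecules at ωB97M-V/def2-TZVP//B3LYP-D3(BJ)/def2-SVP in the gas phase that comes to -9.4 kcal/mol. We note the sign and walk on through the corrections. As the next entry on the board, going from electronic energy to electronic energy with zero-point energy at B3LYP-D3(BJ)/def2-SVP in the gas phase raises the barrier, counted from the separated molecules, by 2.1 kcal/mol. With the thermal terms, we get a barrier in enthalpy above the separated molecules at ωB97M-V/def2-TZVP//B3LYP-D3(BJ)/def2-SVP in the gas phase that comes to -8.1 kcal/mol.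

Then comes the quantity that enters a rate expression. The free energy of activation is the difference in free energy between the transition state and the starting point chosen for it, with the thermal and entropic terms of both included.

For this step, going from electronic energy to free energy (harmonic, 1 atm) at B3LYP-D3(BJ)/def2-SVP in the gas phase raises the barrier, counted from the separated molecules, by 16.5 kcal/mol. On the board that appears as a barrier in free energy (harmonic, 1 atm) above the separated molecules at ωB97M-V/def2-TZVP//B3LYP-D3(BJ)/def2-SVP in the gas phase that comes to 7.1 kcal/mol.

How are the low modes handled, and what does that do to the value? Treated in the other way, the computed result is a barrier in free energy (low modes after Grimme, 1 atm) above the separated molecules at ωB97M-V/def2-TZVP//B3LYP-D3(BJ)/def2-SVP in the gas phase that comes to 7.1 kcal/mol.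

What remains is the standard state, and with that changed we write down a barrier in free energy (harmonic, 1 M) above the separated molecules at ωB97M-V/def2-TZVP//B3LYP-D3(BJ)/def2-SVP in the gas phase that comes to 5.2 kcal/mol.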